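`CC(C)O[C@@H:2]1[C:4](C)=[CH:9][S:3]1>>CC(C)O/[CH:2]=[C:4](\C)[CH:9]=[S:3]`

`C[C:4]1=[CH:9][S:3][C@H:2]1c1ccccn1>>C/[C:4]([CH:9]=[S:3])=[CH:2]\c1ccccn1`

As drawn, from left to right, either reaction is a four-electron ring opening of a 2H-thiete.

Same in both: the ring and everything that happens to it. Each reactant is a four-membered ring of one sulfur and three carbons, with one double bond in the ring and a methyl group on it. Round the ring: C2 is the saturated carbon, with one hydrogen, bonded to S3 and C4; C4 carries the methyl group and is double-bonded to C9; C9 carries a hydrogen and is bonded to S3. In each reaction the one bond that breaks is S3-C2, and that opens the ring. No bond forms between atoms that started apart. S3-C9 rises to a double bond, C4-C2 rises to a double bond, and C9-C4 drops to a single bond. What differs is the one group on C2, which sits right on an atom of the breaking bond. The isopropoxy member has an isopropoxy group there, attached through its oxygen. The 2-pyridyl member has a 2-pyridyl ring there, attached through the ring carbon next to the ring nitrogen. Each product is an open chain with a thioaldehyde end at C9, the methyl group still on C4, and the isopropoxy or 2-pyridyl group still on C2.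

The two barriers have the same kind of zero: the reactant at its lowest located minimum; the numbers compared are electronic energies in the gas phase; a gap is called only where it is larger than 1.0 kcal/mol; one set of geometries, from B3LYP-D3(BJ)/def2-SVP, serves both levels.

At B3LYP/def2-SVP, the isopropoxy member has a barrier of 8.3 kcal/mol and the 2-pyridyl member one of 19.0 kcal/mol: the two lie 10.7 kcal/mol apart, and the isopropoxy member has the lower barrier.

At B3LYP-D3(BJ)/def2-SVP the barrier is 8.8 kcal/mol for the isopropoxy member and 19.7 kcal/mol for the 2-pyridyl member, a gap of 10.9 kcal/mol with the isopropoxy member as the lower.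

Between B3LYP/def2-SVP and B3LYP-D3(BJ)/def2-SVP the two barriers move by +0.5 kcal/mol (the isopropoxy member) and +0.7 kcal/mol (the 2-pyridyl member); the gap, the 2-pyridyl member's barrier less the isopropoxy member's, goes from +10.7 kcal/mol to +10.9 kcal/mol: a move of 0.2 kcal/mol.

Taking the counted pairs of the class together, 114 pairs of 91 reactions, a gap moves by 0.1 kcal/mol in the median where a barrier moves by 0.4 kcal/mol (sizes alone), and by 0.4 kcal/mol or less in eight pairs of ten; counted over the 71 pairs whose gap is called at B3LYP/def2-SVP: the same order at B3LYP-D3(BJ)/def2-SVP in 70, the other order in none, too close to call in 1; this pair is among those counted.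

Turning to a further pair of the class, the gap at B3LYP/def2-SVP stands for the gap at B3LYP-D3(BJ)/def2-SVP, give or take 0.4 kcal/mol in eight cases of ten; against a gap's 0.1 kcal/mol, a barrier's own median move is 0.4 kcal/mol: twice as much or more; the 0.4 kcal/mol comes from the spread of the gaps' moves and says nothing of the error of either level.

This pair's gap moves by 0.2 kcal/mol, within the allowance of 0.4 kcal/mol; the order of the two holds, with the isopropoxy member the lower at B3LYP/def2-SVP as at B3LYP-D3(BJ)/def2-SVP.

How often such an estimate holds was counted on some computed cases of the class; for further cases it may hold less often.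

B3LYP-D3(BJ)/def2-SVP puts the barriers too low: on the same geometries ωB97M-V/def2-TZVP gives 14.4 kcal/mol for the isopropoxy member and 27.7 kcal/mol for the 2-pyridyl member.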